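`O=C([C@@H](NC(C)=O)CSC1c2cc([c:5]c(OC[CH:3]=[CH2:1])c2C2C=1C(c1c(cccc1C=2O)O)=O)CC)O`

How high is the climb for C5 to bond to C1? Here is the step as drawn: `O=C([C@@H](NC(C)=O)CSC1c2cc([c:5]c(OC[CH:3]=[CH2:1])c2C2C=1C(c1c(cccc1C=2O)O)=O)CC)O>>O=C(N[C@H](C(O)=O)CSC1c2cc(CC)[c:5]3[CH2:1][CH:3]COc3c2C2C=1C(c1c(cccc1O)C=2O)=O)C`. The drawing shows an attack of an aryl radical on an allyl group that makes a six-membered ring.

I begin with the reactant. C5 is the aryl carbon with the open valence. It has two ring neighbours. One carries an ethyl group. The other carries the ether oxygen, and that oxygen holds the allyl group through its methylene carbon. C3 is the inner alkene carbon. C1 is the terminal methylene carbon. The sulfur-bearing side chain holds none of the reacting atoms. I set it aside.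

Now the bonds. C1-C5 forms. C1-C3 becomes a single bond. Nothing is drawn as breaking. In the product, the open valence sits on C3, inside the new ring. C1 is a methylene carbon between C3 and C5.

I have two questions for the transition state. How long is the forming bond there? Has C1-C3 stretched at that point? I need the reactant beside it. The reactant has C1-C3 of length 1.32 Å at the path's reactant end. The transition state has C1-C5 of length 2.34 Å in the transition state and C1-C3 at 1.34 Å in the transition structure. In the product I find C1-C5 of length 1.51 Å at the end of the path and C1-C3 at 1.49 Å at the path's end.

Now the height. For the energies, the measure is gas-phase free energy (298 K and 1 atm, low modes after Grimme), from the minimum on the reactant side. The coordinates and energies rest on OrbMol v2, which is a neural network potential. The ring closure needs a barrier of 8.6 kcal/mol. Where does the step land? The closure has a reaction energy of -33.8 kcal/mol, between the path's two minima. The path was traced from a single initial conformer. The potential stands in for ωB97M-V in def2-TZVPD.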